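Student: How high is the barrier of this step, `Fc1ccc(/[N:11]=[CH:7]/c2ccccc2-n2cccc2)cc1.C1C[C@@H]([C:9]([OH:10])=O)[N:3]([C:4]2CCOC[CH:5]=2)C1>>c1cccc(c1[C@@H:7]([NH:11]c1ccc(cc1)F)[C@H:5]1COCC/[C:4]1=[N+:3]1\CCC[C@H]1[C:9]([O-:10])=O)-n1cccc1`, and what does "the barrier" mean when several numbers are quoted for it?

Tutor: Begin with the bonds. C7-C5 forms, N11-H10 forms, and H10-O10 breaks. In the substrate, C7 is double-bonded to N11. In the pyranone proline enamine, C5 is double-bonded to C4, C4 carries N3, and H10 sits on O10. In the product, C4-C5 becomes a single bond, N3-C4 becomes a double bond, and N11-C7 turns into a single bond; N3 bears a positive formal charge and O10 a negative one. What happens here is an addition of a proline enamine to an imine.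

How high is the saddle point between these two sides? In which kind of energy, and from what zero? Take one convention to begin with: the scale is gas-phase electronic energy, from the separate molecules, save where noted. A neural network potential named OrbMol v2 produced energies and structures. Here the step has a barrier of 8.2 kcal/mol above the isolated molecules, in electronic energy. The barrier comes from a single initial conformer.

What happens when the kind of energy changes? We go from the bare electronic energy straight to free energy, with the low modes treated after Grimme. In that treatment, each vibration's entropy lies between that of a harmonic oscillator and that of a free rotor, the softer the vibration the closer to the rotor, while zero-point energy and enthalpy stay harmonic. Free energy (low modes after Grimme, 1 atm and 298 K) in place of electronic energy lifts the barrier from the separated molecules by 17.8 kcal/mol. The step now shows a barrier of 26.0 kcal/mol above the separated molecules, in free energy.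

Now the other question: from where is the barrier counted? The two reacting molecules can be taken apart from each other, or lying together as one unit. Counting from the partners' complex instead of the separate molecules adds 11.4 kcal/mol to the electronic barrier. The step then shows a barrier of 19.6 kcal/mol above the two partners' complex, in electronic energy. For free energy, the same saddle point shows a barrier of 20.9 kcal/mol above the two partners' complex, in free energy.

And where does the step lead? The calculation gives a reaction energy that comes to 0.8 kcal/mol between the path's two minima (from the complex, not from the separated molecules), in electronic energy. The potential imitates ωB97M-V/def2-TZVPD. To agree with DFT on like steps, the energy of the saddle point was lowered by three tenths of a kcal/mol. Electronic energies contain no zero-point energy, and a hydrogen moves in this step.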